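For the reaction `CC(=O)N(C)[C:6]1=[CH:5][CH2:1][O:3][C:7](=O)[CH2:8]1>>CC(=O)N(C)[C:6]([CH:5]=[CH2:1])=[CH2:8].O=[C:7]=[O:3]`, which bonds have to change, and how high is the barrier?

Two bonds break, C8-C7 and C1-O3. C8-C6 rises to a double bond, C5-C1 rises to a double bond and O3-C7 rises to a double bond, and C6-C5 drops to a single bond. No pair of atoms that stands apart in the reactant ends up bonded.

The reactant `CC(=O)N(C)[C:6]1=[CH:5][CH2:1][O:3][C:7](=O)[CH2:8]1` is a six-membered ring built from C6, C5, C1, O3, C7 and C8. C6 and C5 share the ring's one carbon-carbon double bond. C6 also bears the nitrogen of an amide group, and that nitrogen carries a methyl group and an acetyl group. C5 bears one hydrogen. C1 is a methylene group between C5 and the ring oxygen O3. C7 is the carbonyl carbon, joined to O3, to C8 and to an oxygen outside the ring, which makes the ring a lactone. C8 is a methylene group between C7 and C6. Read round the ring, every one of the six ring atoms stands at a bond that changes.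

Cutting C8-C7 and C1-O3 divides the ring into two fragments. One fragment is C7 with O3 and the carbonyl oxygen, and it leaves as carbon dioxide, `O=[C:7]=[O:3]`. The carbonyl double bond at C7 is already there in the reactant, and O3-C7 supplies the second carbon-oxygen double bond. The other fragment is the chain C8, C6, C5, C1, and it is the diene `[CH2:1]=[CH:5][C:6](=[CH2:8])N(C)C(C)=O`, with a double bond at each end and the single bond C6-C5 in the middle. The amide group stays on C6, and none of its bonds changes as drawn. The reaction as drawn is one step, and the height of its barrier is what the calculation has to supply.

Energies are electronic, at B3LYP-D3(BJ)/def2-SVP; the barrier is counted from the minimum at the reactant end of the path; each number in a solvent rests on single points at the gas-phase geometries and is set against the gas phase; 0.5 kcal/mol or less counts as about the same. In the calculation the ring cleavage has a barrier of 32.4 kcal/mol in the gas phase. In the conductor-like model acetonitrile lowers the barrier by 3.4 kcal/mol and toluene lowers it by 1.8 kcal/mol. In SMD acetonitrile lowers the barrier by 2.8 kcal/mol and toluene lowers it by 1.0 kcal/mol. The two continuum models part most for toluene: SMD gives a barrier 0.8 kcal/mol higher than the conductor-like model. By charge is meant the IAO charge. The labelled atoms are the six ring atoms C1, C5, C6, C7, C8 and O3 of the drawn lactone; at them C8-C7 and C1-O3 break, C8-C6, C5-C1 and O3-C7 rise to double bonds, and C6-C5 drops to a single bond. The labelled atoms bear 0.33 e more charge, whatever its sign, at the transition state than at the reactant end of the path. Take 100 steps computed alike whose labelled atoms bear over 0.10 e more charge, signs aside, at the transition state: acetonitrile in the conductor-like model lowers the barrier in 64 of them, leaves it about the same in 20 and raises it in 16; this step is among the 64 with the lower barrier; in SMD acetonitrile lowers this step's barrier.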